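A: Take this step: `C[n:8]1[n:1][c:9](-c2ccc(F)cc2)[o:6][c:2]1=O>>C[N-:8][N+:1]#[C:9]c1ccc(F)cc1.O=[C:2]=[O:6]`. The forecaster thought that the nitrile imine would be the costly side of it.

B: What does the drawing call the step?

A: As drawn, from left to right, this step is a loss of carbon dioxide from a 1,3,4-oxadiazol-2(3H)-one to a nitrile imine.

B: Read me the ring before we go on to any energy.

A: The ring has five atoms. It runs N8, N1, C9, O6, C2 and back to N8. C2 carries the carbonyl oxygen, C9 carries the fluorophenyl group and N8 carries the methyl group. C9-O6 and N8-C2 break, and O6 leaves with C2 as carbon dioxide.

B: What did the forecaster make of the cost?

A: It reasoned that the nitrile imine would lie far uphill in enthalpy, and it expected that cost to decide the height of the barrier.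

B: And the two breaking bonds?

A: C9 should go from trigonal to linear, so the forecaster expected C9-O6 to be the more stretched of the two. The forecaster pictured N8-C2 as amide-like. It expected the nitrogen lone pair to stabilise the developing carboxyl fragment, and it expected C2 to stay bound to N8 for longer, with a stretch that would stay smaller.

B: And the look of the transition state?

A: The forecaster judged that the transition state would be late, since the products would lie far uphill and both bonds would be stretched. It reasoned that such a structure should resemble the products.

B: Now the calculation. Where do the two bonds start?

A: The path opens with a C9-O6 distance of 1.36 Å at the reactant end of the path and an N8-C2 distance of 1.37 Å.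

B: And at the transition state?

A: There the calculation has a C9-O6 distance of 2.48 Å at the transition state. The forecast of 2.10 Å for C9-O6 was 0.38 Å too short. The other breaking bond stands at an N8-C2 distance of 1.67 Å. The forecast of 1.85 Å for N8-C2 was 0.18 Å too long.

B: How far has the bonding moved by then?

A: Bond orders are Wiberg bond orders in the IAO basis and charges are IAO charges, at B3LYP-D3(BJ)/def2-SVP. The structure carries a bond order of 0.11 for C9-O6 at the transition state and a bond order of 0.62 for N8-C2. Beside them stand a bond order of 2.21 for C9-N1, a bond order of 1.58 for C2-O6 and a bond order of 1.26 for N1-N8.

B: Where does the charge go? Take O6 and N8.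

A: O6 has -0.31 e on O6 at the reactant end of the path and -0.53 e on O6 at the transition state. N8 has -0.06 e on N8 at the reactant end of the path and -0.14 e on N8 at the transition state.

B: And in terms of progress?

A: C9-O6 has covered 90% of the way to its product bond order, and N8-C2 has covered 47% of the way to its product bond order. The two breaking bonds have made 69% of their change in bond order on average. The blind forecast that the transition state would be late holds: the transition state is late. The path runs in one stage.

B: That leaves the energies.

A: Unless something else is named, an energy here is a free energy (harmonic, 1 M) at ωB97X-D/def2-TZVP on geometries from B3LYP-D3(BJ)/def2-SVP in the gas phase, and a barrier is counted from the reactant at its lowest located minimum. The step costs a 34.1 kcal/mol reaction energy in free energy (harmonic, 1 M) between the separate, relaxed molecules of the two sides at ωB97X-D/def2-TZVP//B3LYP-D3(BJ)/def2-SVP in the gas phase. The climb comes out as a 55.1 kcal/mol barrier in free energy (harmonic, 1 M) above the reactant at its lowest located minimum at ωB97X-D/def2-TZVP//B3LYP-D3(BJ)/def2-SVP in the gas phase. The blind forecast of 38.0 kcal/mol for the barrier in free energy (harmonic, 1 M) above the reactant at its lowest located minimum at ωB97X-D/def2-TZVP//B3LYP-D3(BJ)/def2-SVP in the gas phase was 17.1 kcal/mol too low.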